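Two bonds have to be made in `Fc1ccccc1[C:3]([CH:5]=[C:2]=[O:10])=[O:7].C1C[C:6](=[O:9])C1>>Fc1ccccc1[C:3]1=[CH:5][C:2](=[O:10])[O:9][C:6]2(CCC2)[O:7]1`: O7-C6 and C2-O9. Nothing is cut outright, since every pair of atoms joined on the left stays joined on the right. O7-C3 drops to a single bond. C5-C2 drops to a single bond as well, C6-O9 drops to a single bond, and C3-C5 rises to a double bond. C6, the ring carbon of the cyclobutanone, ends up carrying both O7 and O9, while the fluorophenyl group stays on C3 throughout.

The step drawn here, read from left to right, is a [4+2] cycloaddition of an alpha-oxoketene with a carbonyl compound to a 1,3-dioxin-4-one.

How high is the pass between the two separated molecules and this new ring? And when a chemist quotes "the barrier" of this step, which number is meant, and how far apart do the candidates lie?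

To have a number at all, one convention comes first: unless something else is named, an energy here is an electronic energy at ωB97M-V/def2-TZVP on geometries from B3LYP-D3(BJ)/def2-SVP in the gas phase, and a barrier is counted from the separated molecules. On that basis the step has a barrier of 3.8 kcal/mol in electronic energy above the separated molecules at ωB97M-V/def2-TZVP//B3LYP-D3(BJ)/def2-SVP in the gas phase.

Now the same saddle point, one kind of energy at a time. Zero-point energy comes in next, and the step shows a barrier of 5.8 kcal/mol in electronic energy with zero-point energy above the separated molecules at ωB97M-V/def2-TZVP//B3LYP-D3(BJ)/def2-SVP in the gas phase. Enthalpy is the next rung, with a barrier of 5.0 kcal/mol in enthalpy above the separated molecules at ωB97M-V/def2-TZVP//B3LYP-D3(BJ)/def2-SVP in the gas phase.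

The free energy of activation is the free-energy gap between the saddle point and the starting molecules, the quantity that governs the rate of a step at a given temperature.

With every mode treated as harmonic, the step carries a barrier of 20.1 kcal/mol in free energy (harmonic, 1 atm) above the separated molecules at ωB97M-V/def2-TZVP//B3LYP-D3(BJ)/def2-SVP in the gas phase. Treating the low modes after Grimme, the step carries a barrier of 19.9 kcal/mol in free energy (low modes after Grimme, 1 atm) above the separated molecules at ωB97M-V/def2-TZVP//B3LYP-D3(BJ)/def2-SVP in the gas phase.

The standard state comes last. For the harmonic treatment, the step then carries a barrier of 18.2 kcal/mol in free energy (harmonic, 1 M) above the separated molecules at ωB97M-V/def2-TZVP//B3LYP-D3(BJ)/def2-SVP in the gas phase. With the low modes after Grimme, the same step carries a barrier of 18.0 kcal/mol in free energy (low modes after Grimme, 1 M) above the separated molecules at ωB97M-V/def2-TZVP//B3LYP-D3(BJ)/def2-SVP in the gas phase.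

Where does the step lead? The step has a reaction energy in electronic energy between the minima at the two ends of the path at B3LYP-D3(BJ)/def2-SVP in the gas phase that comes to -20.9 kcal/mol. The step shows a reaction energy in electronic energy between the minima at the two ends of the path at ωB97M-V/def2-TZVP//B3LYP-D3(BJ)/def2-SVP in the gas phase that comes to -21.8 kcal/mol.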